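Here is the step on the board, so read it with me: `c1(ccc(cc1)O[C@@H]1O[C@@H]([C@@H](O)[C@@H]([C@H]1O)O)COC([C:8](=[CH2:3])CCO)=O)O.[N:6]([CH2:1])(C)C>>O(C(=O)[C:8](CCO)[CH2:3][CH2:1][N:6](C)C)C[C@H]1O[C@@H](Oc2ccc(cc2)O)[C@@H]([C@H]([C@@H]1O)O)O`

What comes to mind when you look at those structures? The forecaster thought of a carbon-centred radical attacking C3, the bare methylene carbon of an alkene. What sort of radical did it see? The forecaster reasoned that the lone pair on N6 would make the radical at C1 strongly nucleophilic. And the alkene? The forecaster judged it electron-poor because of the ester group on C8. It concluded that the polar match between the partners should be good. You might ask about the rest of that large substrate. The forecaster pictured C3 as open to attack, and it judged the hydroxyethyl branch on C8 to matter only slightly. It also judged the sugar and the hydroquinone portion to be remote spectators.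

What about the energy of the step? The forecaster expected a strongly exothermic step, trading a pi bond for a sigma bond and giving a stabilised radical at C8. It reasoned that the transition state should be early, with a long forming bond. It also expected polar assistance to help keep the barrier down. The forecaster guessed one value for the barrier and one for the forming C3-C1 distance.

Now let us turn to the calculation. The change drawn is an addition of a carbon radical at the methylene end of an alkene that bears a carbonyl group. Behind the geometries and energies stands a neural network potential, OrbMol v2. For everything that comes next, the measure is gas-phase electronic energy, from the partners' complex.

So what is the barrier? The calculation finds a barrier of 4.6 kcal/mol. The blind guess of 5.5 kcal/mol for the barrier turned out 0.9 kcal/mol too high. Just one starting conformer and arrangement of the partners was followed.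

And the balance of the whole step? The computed figure is a -20.7 kcal/mol reaction energy between the minima at either end.

Now look at the bonds, and compare the drawings before any lengths. C3-C1 forms, and C3-C8 falls to a single bond. Where do you see that in the geometries? The optimised structures give a C3-C8 length of 1.33 Å at the reactant end of the path, C3-C8 measuring 1.35 Å at the transition state and C3-C8 measuring 1.48 Å at the path's product end.

What happens on the nitrogen side of the radical? The same three structures give N6-C1 measuring 1.37 Å at the reactant end, N6-C1 measuring 1.37 Å at the saddle and N6-C1 measuring 1.45 Å at the path's product end.

That leaves the new bond, the one this whole step is about. The product has C3-C1 of length 1.56 Å in the path's last minimum, and the saddle point has C3-C1 at 2.46 Å at the saddle point. The forecast of 2.35 Å for C3-C1 came out 0.11 Å too short. The potential approximates ωB97M-V/def2-TZVPD.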